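A: Start with what the forecaster had in hand: the structures, the bonds that change and the question asked, with no number from the calculation. The step is `C[N+:5](C)([C@@H:8](c1ccncc1)[CH:1]=[CH2:4])[O-:6]>>C[N:5](C)[O:6][CH2:4]/[CH:1]=[CH:8]\c1ccncc1`.

B: What can be read off the drawing?

A: In the reactant, N5 carries a formal positive charge and O6 a formal negative one. N5 also holds two methyl groups and C8. C8 bears a pyridyl ring, a six-membered ring with one nitrogen, and it is joined to C1, which is double-bonded to the terminal carbon C4. C4-O6 forms and C8-N5 breaks. C1-C8 rises to a double bond and C4-C1 drops to a single bond. In the product, O6 sits between N5 and C4, the formal charges are gone, and the new double bond stands next to the pyridyl ring.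

B: Give it a name.

A: The step drawn here, read from left to right, is a [2,3]-Meisenheimer rearrangement of an allylic amine oxide.

B: What did someone with only that drawing in view make of the barrier?

A: The forecaster reasoned that the pyridyl ring on C8 would conjugate with the new double bond and ease the climb. It expected the step to be substantially exothermic, since the charge separation should be relieved. The forecaster inferred its figure for the barrier from these two points.

B: And the geometry at the top?

A: The forecaster pictured a transition state with both changing bonds long. It argued that the oxygen would arrive at a terminal carbon whose double bond had only partly shifted, which should keep C4-O6 long. It expected C8-N5 to be stretched well past its normal length, and it reasoned that benzylic-type stabilization at C8 should allow extensive cleavage.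

B: Where on the path would that place the top?

A: The forecaster judged that bond-breaking would be only partly advanced and bond-forming even less so. It concluded that such an exothermic step should have an early transition state.

B: Then let us go to the calculation. How high is the climb?

A: For the energies, unless the sentence names something else, read every energy as electronic energy at ωB97M-V/def2-TZVP on geometries from B3LYP-D3(BJ)/def2-SVP in the gas phase and every barrier as measured from the reactant at its lowest located minimum. The calculation gives a barrier of 21.9 kcal/mol at ωB97M-V/def2-TZVP//B3LYP-D3(BJ)/def2-SVP in the gas phase, in electronic energy, above the reactant at its lowest located minimum. The blind forecast of 23.0 kcal/mol for the barrier in electronic energy above the reactant at its lowest located minimum at ωB97M-V/def2-TZVP//B3LYP-D3(BJ)/def2-SVP in the gas phase proved 1.1 kcal/mol too high, which counts as a hit.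

B: What does the step release overall?

A: Across the step as drawn, the energy balance is a -13.7 kcal/mol reaction energy at ωB97M-V/def2-TZVP//B3LYP-D3(BJ)/def2-SVP in the gas phase, in electronic energy, between the reactant and the product, each at its lowest located minimum.

B: Now the bond that breaks. How long is C8-N5 at the top?

A: The path starts from C8-N5 measuring 1.55 Å at the reactant end of the path and reaches C8-N5 measuring 2.10 Å at the transition state. The forecast of 2.15 Å for C8-N5 proved 0.05 Å too long, which counts as a hit.

B: And the bond that forms?

A: The path ends with C4-O6 measuring 1.42 Å at the product end of the path, and the optimised saddle has C4-O6 measuring 2.57 Å at the transition state. The forecast of 2.05 Å for C4-O6 proved 0.52 Å too short.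

B: That leaves the look of the transition state. What do you need for it?

A: For what comes next, by bond order is meant the Wiberg bond order in the IAO basis, by charge the IAO charge, at B3LYP-D3(BJ)/def2-SVP. The transition state carries a bond order of 0.13 for C4-O6 at the transition state and a bond order of 0.41 for C8-N5.

B: What of the two bonds of the allyl unit?

A: The same structure has a bond order of 1.19 for C1-C8 and a bond order of 1.78 for C4-C1.

B: Are the charges worth a look?

A: Take the oxygen and the carbon that N5 lets go. The path begins with O6 with a charge of -0.70 e at the reactant end of the path, and the saddle has O6 with a charge of -0.49 e at the transition state. On the carbon side, the path begins with C8 with a charge of -0.02 e at the reactant end of the path, and the saddle has C8 with a charge of -0.13 e at the transition state.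

B: How do the two drawn bond changes compare?

A: C4-O6 has covered 12% of the way to its product bond order, and C8-N5 has covered 53% of the way to its product bond order. At the transition state, C8-N5 is further along than C4-O6, with a synchronicity of 0.36 at the transition state. On average the two forming and breaking bonds stand at 32% of their change in bond order at the transition state.

B: So where does that put it on the path?

A: The blind forecast that the transition state would be early holds: this is an early transition state.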